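Student: In `C[CH:2]([O:7]O)[CH:3](O)[CH3:4]>>C[CH:2]([CH3:4])[CH:3](O)[O:7]O`, which bonds have to be made and which broken, and how high is the barrier?

Tutor: C2-C4 and C3-O7 have to be made, and C3-C4 and C2-O7 have to be broken. A carbon-carbon bond forms, a carbon-oxygen bond forms, a carbon-carbon bond breaks and a carbon-oxygen bond breaks: this pattern the step shares with the other members of its class, steps that start from one molecule, all from two public data sets, all recomputed at one level. Membership goes by the changing bonds and by which of them share an atom, not by what else the molecule bears; the largest member has 10 non-hydrogen atoms. The reactant is a neutral open chain of four carbon atoms, a hydroperoxide and an alcohol in one molecule, with the two oxygen-bearing carbons C2 and C3 bonded to each other in the middle of the chain. C2 carries a hydrogen, an unlabelled methyl group and O7, and O7 is the inner oxygen of the hydroperoxy group, bonded to a second oxygen that ends in a hydrogen. C3 carries a hydrogen, a hydroxyl group and C4, the carbon of the other methyl group. The four reacting atoms are three carbons, C2, C3 and C4, and one oxygen, O7. At the saddle point these reacting atoms form a ring of four atoms. The product is again a single neutral molecule, with the new bonds C2-C4 and C3-O7. C2 now bears two methyl groups and a hydrogen, which gives a branched carbon skeleton, and C3 now bears the hydroxyl group, the hydroperoxy group and a hydrogen.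

B3LYP-D3(BJ)/def2-SVP for energies, geometries and harmonic frequencies alike, an ideal gas at 298.15 K and 1 atm; in this class one molecule passes through the saddle point, and barriers count from the minimum at the reactant end of the path. From electronic to Gibbs free energy a barrier adds three changes: zero-point energy, thermal enthalpy, and entropy times minus the temperature. The electronic barrier of this step, 85.0 kcal/mol, becomes 80.2 kcal/mol in free energy: the correction amounts to -4.8 kcal/mol. The entropy term alone comes to -0.9 kcal/mol: a single molecule keeps its translation and nearly all its rotation on the way to the saddle point. 92 steps counted for the class: a median correction of -4.9 kcal/mol, four in five between -6.5 kcal/mol and -2.4 kcal/mol; this step's correction lies inside that range. The rule to carry over: electronic barrier less 4.9 kcal/mol gives the barrier in free energy, within 2.5 kcal/mol for at least four in five counted steps. Tried on this step: 85.0 kcal/mol with 4.9 kcal/mol taken off comes to 80.1 kcal/mol; the calculation gives 80.2 kcal/mol: 0.1 kcal/mol off, inside the margin.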